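Student: How would I judge, from the structures alone, how high the barrier of this step is and where its transition state sits?

Here is the problem as it is set. Isobutane and a small nitrosamine react as `C[CH:10]([CH3:9])[CH3:4].[O:5]=[N:3][NH2:1]>>C[CH:10]=[CH2:9].[NH:3]([O:5][CH3:4])[NH2:1]`. How high is the barrier of the step, and where between the two sides does its transition state sit? The convention is this: what follows is electronic energy at B3LYP-D3/TZVP in the gas phase wherever nothing else is named, with each barrier counted from the separate reactants, each as the data set optimised it on its own. The saddle point and the energies, at B3LYP-D3/TZVP, come from the RGD1 data set, which assigned the saddle point to this reaction with a trained classifier and reports no path followed from it at a DFT level; ours, on the data set's geometries, are the bond orders and charges, at B3LYP-D3(BJ)/def2-SVP.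

Begin with the drawn structures. In the reactant `C[CH:10]([CH3:9])[CH3:4]`, C10 carries the methyl carbon C4 and the carbon C9, and C9 carries H9. In the partner `[NH2:1][N:3]=[O:5]`, N3 is double-bonded to O5 and single-bonded to the amino nitrogen N1. In the products `[CH2:9]=[CH:10]C` and `[CH3:4][O:5][NH:3][NH2:1]`, C4 sits on O5 and the former H9 sits on N3. Reading the two sides against each other, C10-C4 breaks and C9-H9 breaks, while C4-O5 forms and H9-N3 forms. C10-C9 rises to a double bond, and N3-O5 drops to a single bond. The reacting atoms H9, N3, O5, C4, C10 and C9 close a ring of six.

What would one expect from that? The forecaster reasoned that the methyl group in transit is the main difficulty. It reasoned that breaking a carbon-carbon single bond of a plain alkane should cost a great deal before any new bond pays back. The forecaster judged the transfer of hydrogen to nitrogen to be the easier part, and it expected that transfer to be considerably advanced at the saddle point. The products were thought to be no great gain over the reactants, so the forecaster expected nothing to pull the saddle point toward the reactant side. It therefore expected a very high barrier. It also expected a much stretched bond between the methyl carbon and its old neighbour, with a fairly short contact between hydrogen and nitrogen.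

Now the energy question. For this step the calculation gives a barrier of 100.2 kcal/mol in electronic energy at B3LYP-D3/TZVP in the gas phase (above the separate reactants, each as the data set optimised it on its own). On the barrier: the blind forecast of 72.0 kcal/mol for the barrier in electronic energy at B3LYP-D3/TZVP in the gas phase (above the separate reactants, each as the data set optimised it on its own) was 28.2 kcal/mol too low. Between the two sides the calculation gives a 34.0 kcal/mol reaction energy in electronic energy at B3LYP-D3/TZVP in the gas phase (between the molecules of the two sides, each as the data set optimised it on its own). The back reaction has a reverse barrier of 66.2 kcal/mol in electronic energy at B3LYP-D3/TZVP in the gas phase (above the separate products, each as the data set optimised it on its own).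

Next, the geometry of the six-membered ring. The calculated saddle point shows 1.44 Å for H9-N3 and 2.09 Å for C4-O5 and 1.24 Å for C9-H9 and 2.60 Å for C10-C4 at the transition state. On the new bond to hydrogen: the forecast of 1.30 Å for H9-N3 was 0.14 Å too short, which counts as a hit. On the methyl carbon and C10: the forecast of 2.15 Å for C10-C4 was 0.45 Å too short.

The remaining question is how far each bond has changed, and for that a definition is needed: by bond order is meant the Wiberg bond order in the IAO basis, by charge the IAO charge, at B3LYP-D3(BJ)/def2-SVP on the data set's geometries. On the two breaking bonds: C10-C4 has made 68% of its change in bond order at the transition state, and C9-H9 has made 41% of its change in bond order. On the two forming bonds: C4-O5 has made 42% of its change in bond order, and H9-N3 has made 36% of its change in bond order. The transfer of hydrogen is thus less advanced at the saddle point than the forecaster expected. Comparing the methyl carbon's old and new bonds, at the transition state, C4-O5 is less advanced than C10-C4. For the four bonds as a set, on average the four forming and breaking bonds stand at 47% of their change in bond order at the transition state.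

Answer: a barrier of 100.2 kcal/mol in electronic energy at B3LYP-D3/TZVP in the gas phase (above the separate reactants, each as the data set optimised it on its own); a central transition state.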